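Question: for the valence isomerisation `N[c:8]1[cH:9][n:7][cH:1][n:5][c:6]1O>>N[C:8]12[N:5]3[CH:1]([N:7]=[CH:9]1)[C:6]32O`, how high is the barrier at the level of the geometries, and what do the other levels give on the same structures?

Answer. Start with the drawn structures. The reactant `N[c:8]1[cH:9][n:7][cH:1][n:5][c:6]1O` is a six-membered ring with two ring nitrogens, N5 and N7. An amino group sits on C8 and a hydroxy group on the neighbouring C6. C9 and C1 each carry one hydrogen; C1 lies between the two nitrogens, and C9 lies between N7 and C8. In the product `N[C:8]12[CH:9]=[N:7][CH:1]3[N:5]1[C:6]32O` the same six atoms are still joined around the ring, and two bonds across it are new. C6-C1 forms and C8-N5 forms. C6, C1 and N5 then make up a three-membered ring, and C6, C8 and N5 make up another, the two sharing the edge from C6 to N5. Of the ring's multiple bonds, only the one between C9 and N7 remains, drawn as a double bond. The amino and hydroxy groups stay where they were, each on a carbon that now has four single bonds.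

The saddle point and the minima on both sides of it were optimised at B3LYP-D3(BJ)/def2-SVP in the gas phase; every other level is a single point on those structures. What does the climb cost at the level of the geometries? What does the reaction energy come to there? How does each quantity come out at the remaining levels?

As a convention, energies are given in electronic energy at B3LYP-D3(BJ)/def2-SVP in the gas phase, unless something else is named, and a barrier is counted from the minimum at the reactant end of the path. For the step as optimised, the calculation finds a 95.0 kcal/mol barrier in electronic energy above the minimum at the reactant end of the path at B3LYP-D3(BJ)/def2-SVP in the gas phase. Between the two ends there is a reaction energy in electronic energy between the minima at the two ends of the path at B3LYP-D3(BJ)/def2-SVP in the gas phase that comes to 84.3 kcal/mol.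

Next comes the level of the same name without the dispersion term, for which the single points yield a 94.6 kcal/mol barrier in electronic energy above the minimum at the reactant end of the path at B3LYP/def2-SVP//B3LYP-D3(BJ)/def2-SVP in the gas phase. As for the shift, going from B3LYP-D3(BJ)/def2-SVP to B3LYP/def2-SVP//B3LYP-D3(BJ)/def2-SVP, in electronic energy in the gas phase, moves the barrier, counted from the minimum at the reactant end of the path, by 0.4 kcal/mol, which counts as about the same. The two ends are separated here by a reaction energy in electronic energy between the minima at the two ends of the path at B3LYP/def2-SVP//B3LYP-D3(BJ)/def2-SVP in the gas phase that comes to 83.4 kcal/mol.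

The remaining level has another name in both of its parts, and its single points return a 93.5 kcal/mol barrier in electronic energy above the minimum at the reactant end of the path at ωB97M-V/def2-TZVP//B3LYP-D3(BJ)/def2-SVP in the gas phase. The product side enters with a reaction energy in electronic energy between the minima at the two ends of the path at ωB97M-V/def2-TZVP//B3LYP-D3(BJ)/def2-SVP in the gas phase that comes to 73.5 kcal/mol. For the barrier's shift, going from B3LYP-D3(BJ)/def2-SVP to ωB97M-V/def2-TZVP//B3LYP-D3(BJ)/def2-SVP, in electronic energy in the gas phase, lowers the barrier, counted from the minimum at the reactant end of the path, by 1.5 kcal/mol.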